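Acetoxymethyl member: `[CH3:8][OH:1].CC(=O)OC[C:5](C(F)F)=[O:7]>>[CH2:8]=[O:1].CC(=O)OC[C@@H:5](C(F)F)[OH:7]`

Cyclopentyl member: `[CH3:8][OH:1].FC(F)[C:5](C1CCCC1)=[O:7]>>[CH2:8]=[O:1].FC(F)[C@@H:5](C1CCCC1)[OH:7]`

As drawn, from left to right, either reaction is an uncatalysed transfer of two hydrogens from an alcohol to a carbonyl group.

Same in both: the alcohol is methanol, with C8 as its carbon, O1 as its oxygen, H8 on C8 and H1 on O1. Same too: the partner is a ketone whose carbonyl carbon C5 is double-bonded to O7 and carries a difluoromethyl group. Two bonds form, H8-C5 and H1-O7, and two break, H8-C8 and O1-H1. So H8 passes from carbon to carbon and H1 from oxygen to oxygen. C8-O1 rises to a double bond and C5-O7 drops to a single bond. The one change is the second substituent on C5, so it sits directly on an atom that takes up a new bond. In the acetoxymethyl member, a methylene carbon is attached to C5, and its other heavy-atom bond runs to the oxygen of an acetate ester, further off from the reacting atoms. In the cyclopentyl member, a saturated five-membered carbon ring is joined to C5 through one ring carbon. Products: formaldehyde from the methanol, in both. The ketone ends as a secondary alcohol, where C5 bears the former H8, the hydroxyl oxygen O7 with the former H1, the difluoromethyl group and the varied group.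

No structure is optimised anew for either level: the geometries are those of B3LYP-D3(BJ)/def2-SVP; a barrier means, for both members, the height above the separated molecules; two barriers that lie 1.0 kcal/mol or less apart count as too close to call; every barrier below is an electronic energy in the gas phase.

At B3LYP-D3(BJ)/def2-SVP the calculation gives 17.3 kcal/mol for the acetoxymethyl member and 20.1 kcal/mol for the cyclopentyl member: the two lie 2.8 kcal/mol apart, and the acetoxymethyl member has the lower barrier.

At B3LYP-D3(BJ)/def2-TZVP one finds a barrier of 24.6 kcal/mol for the acetoxymethyl member and of 26.9 kcal/mol for the cyclopentyl member, a gap of 2.3 kcal/mol with the acetoxymethyl member as the lower.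

Between B3LYP-D3(BJ)/def2-SVP and B3LYP-D3(BJ)/def2-TZVP the two barriers move by +7.3 kcal/mol (the acetoxymethyl member) and +6.8 kcal/mol (the cyclopentyl member); the gap between the two, counted as the cyclopentyl member's barrier less the acetoxymethyl member's, changes from +2.8 kcal/mol to +2.3 kcal/mol, by 0.5 kcal/mol.

For the 251 pairs counted in this class, which 227 reactions make up, a gap moves by 0.4 kcal/mol in the median where a barrier moves by 5.5 kcal/mol (sizes alone), and by 0.8 kcal/mol or less in eight pairs of ten; 135 of the pairs have a gap that is called at B3LYP-D3(BJ)/def2-SVP: at B3LYP-D3(BJ)/def2-TZVP the order is kept in 103 of these, turned round in none and too close to call in 32; the count takes in this pair too.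

Turning to a further pair of the class, carry the gap over from B3LYP-D3(BJ)/def2-SVP to B3LYP-D3(BJ)/def2-TZVP unchanged and allow 0.8 kcal/mol, which covers eight cases of ten; the barriers themselves move at least twice as far: 5.5 kcal/mol in the median against 0.4 kcal/mol; these numbers leave aside how near either level comes to the truth.

This pair's gap moves by 0.5 kcal/mol, within the allowance of 0.8 kcal/mol; the acetoxymethyl member has the lower barrier at B3LYP-D3(BJ)/def2-SVP and at B3LYP-D3(BJ)/def2-TZVP alike: the order holds.

How often such an estimate holds was counted on some computed cases of the class; for further cases it may hold less often.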